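`O=[S:2]1(=O)[CH2:8][C:7](Cl)=[CH:6][C@H:1]1c1ccccc1`

Which groups sit on the reacting atoms? S2 carries two oxygens and is bonded to two carbons, C8 and C1. C1 bears a phenyl group and one hydrogen. C8 is a methylene with nothing on it but its two hydrogens. C7, next to C8, bears the chlorine, and C6, which has one hydrogen, is joined to C7 by a double bond. The drawn ring has five members. The step as drawn is `O=[S:2]1(=O)[CH2:8][C:7](Cl)=[CH:6][C@H:1]1c1ccccc1>>O=[S:2]=O.Cl[C:7](=[CH2:8])/[CH:6]=[CH:1]/c1ccccc1`.

As drawn, from left to right, this step is a cheletropic loss of sulfur dioxide from a 3-sulfolene to a diene.

What must change to get from the left side to the right? C8-S2 and C1-S2 break, so two bonds break and none forms. C8-C7 rises to a double bond, C6-C1 rises to a double bond, and C7-C6 drops to a single bond. On the right, C7 still bears the chlorine and C1 still bears the phenyl group.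

How high should the climb be, judging from the structures alone? The forecaster reasoned that the height would depend on how well the growing diene and the departing sulfur dioxide would be stabilized as the two bonds stretch. It reasoned that the phenyl group on C1 should lower the barrier relative to the parent ring, and it thought that the chlorine should add hardly anything.

Which bond should give way sooner? The forecaster reasoned that C1-S2 would stretch ahead of C8-S2. The phenyl group on C1 should stabilize partial radical or cationic character there as that bond lengthens, while C8 would have no such help.

Where should the saddle lie, and what should come behind it? Both carbon-sulfur bonds should have lengthened appreciably by the saddle, yet the saddle should stand short of the product extreme, so the forecaster judged it central. The forecaster expected a single continuous descent behind the saddle with no intermediate plateau, so the path should run in one stage.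

Now the path itself can be followed through the calculation. Barriers are counted from the minimum at the reactant end of the path; unless something else is named they are given in electronic energy, in the gas phase, at B3LYP-D3(BJ)/def2-SVP. Bond orders are Wiberg bond orders in the IAO basis.

What is there to see on the climb? The atoms to watch are S2 and the two carbons bonded to it. 26% into the stretch of the path in which the bonds change, the electronic energy at B3LYP-D3(BJ)/def2-SVP in the gas phase stands at 10.5 kcal/mol above the minimum at the reactant end of the path; C8-S2 is 1.90 Å long (bond order 0.68), C1-S2 is 2.13 Å long (0.51).

Where does the transition state lie? The transition state comes at 55% of the stretch of the path in which the bonds change. In the optimised structure of the saddle, 55% into the stretch of the path in which the bonds change, the electronic energy at B3LYP-D3(BJ)/def2-SVP in the gas phase stands at 15.5 kcal/mol above the minimum at the reactant end of the path; C8-S2 is 2.13 Å long (bond order 0.46), C1-S2 is 2.47 Å long (0.26). At 55% of that stretch the path is not yet at its end: the energy there lies 16.5 kcal/mol above the minimum at the product end of the path. The calculation gives a reaction energy of -1.0 kcal/mol in electronic energy between the minima at the two ends of the path at B3LYP-D3(BJ)/def2-SVP in the gas phase.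

What of the saddle's place on the path? The blind forecast that the transition state would be central holds: judged by how far the bond changes have come, the transition state is central.

How high is that saddle? The climb to it comes out as a 15.5 kcal/mol barrier in electronic energy above the minimum at the reactant end of the path at B3LYP-D3(BJ)/def2-SVP in the gas phase. Beside it stands a 29.3 kcal/mol barrier in electronic energy above the minimum at the reactant end of the path at ωB97M-V/def2-TZVP//B3LYP-D3(BJ)/def2-SVP in the gas phase. The blind forecast of 32.0 kcal/mol for the barrier in electronic energy above the minimum at the reactant end of the path at B3LYP-D3(BJ)/def2-SVP in the gas phase came out 16.5 kcal/mol too high.

Do the two carbon-sulfur bonds change together or one after the other? At the transition state, C1-S2 is further along than C8-S2. C1-S2 is half changed at 45% of the stretch of the path in which the bonds change, and C8-S2 is half changed at 60% of that stretch. The blind forecast that C1-S2 would change before C8-S2 along the path has the numbers leaning its way: they put C1-S2 ahead, though not by enough on every measure for a firm call.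

How many stages does the path pass through? The forecast that the path would run in one stage holds: along the path the bonds change in one stage. On the same geometries the more reliable ωB97M-V/def2-TZVP gives this step a reaction energy of +11.5 kcal/mol. In electronic energy the step is therefore uphill, not downhill.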